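`CC(=O)OC[C@@H]1[C@@H](C)[C@@:1]2(C)[N:8]=[N:7][C@@H:3]1[N:9]=[N:6]2`

C1 carries a methyl group and C3 a hydrogen in the step `CC(=O)OC[C@@H]1[C@@H](C)[C@@:1]2(C)[N:8]=[N:7][C@@H:3]1[N:9]=[N:6]2>>CC(=O)OC[C@@H]1[C@@H](C)[C:1](C)=[N:8][N:7]=[CH:3]1.[N:9]#[N:6]`. C1 is bonded to N6 and N8, C3 to N7 and N9, and three bridges join these two carbons: N7-N8, N6-N9 and a saturated two-carbon bridge. On that bridge, the carbon next to C1 bears a methyl group and the carbon next to C3 bears the acetoxymethyl group.

As drawn, from left to right, this step is a retro-Diels-Alder loss of dinitrogen from the bicyclic adduct of an azine and an alkene.

Which bonds go? C1-N6 and N9-C3 break, and N6 and N9 leave as dinitrogen. C1-N8 and C3-N7 rise to double bonds, and N7-N8 drops to a single bond.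

What should that be worth, and how high should the barrier stand? The forecaster reasoned that the nitrogen triple bond and the two new carbon-nitrogen double bonds would more than pay for the bonds lost. It reasoned that the conjugation in the product ring would push the same way. The step should run strongly downhill. The forecaster judged the two breaking carbon-nitrogen bonds to be weak single bonds beside an azo group. The methyl group on C1 was expected to loosen the C1-N6 bond slightly. The barrier should be low.

So what does the climb come to? Unless something else is named, an energy here is an electronic energy at ωB97M-V/def2-TZVP on geometries from B3LYP-D3(BJ)/def2-SVP in the gas phase, and a barrier is counted from the reactant at its lowest located minimum. The calculation gives a barrier of 14.5 kcal/mol in electronic energy above the reactant at its lowest located minimum at ωB97M-V/def2-TZVP//B3LYP-D3(BJ)/def2-SVP in the gas phase. The blind forecast of 12.0 kcal/mol for the barrier in electronic energy above the reactant at its lowest located minimum at ωB97M-V/def2-TZVP//B3LYP-D3(BJ)/def2-SVP in the gas phase came out 2.5 kcal/mol too low.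

What happens to that figure as the kind of energy changes? Zero-point energy is the vibrational energy that a molecule keeps even at absolute zero. Counted with it, the step has a barrier of 12.5 kcal/mol in electronic energy with zero-point energy above the reactant at its lowest located minimum at ωB97M-V/def2-TZVP//B3LYP-D3(BJ)/def2-SVP in the gas phase. The enthalpy count comes to a barrier of 12.9 kcal/mol in enthalpy above the reactant at its lowest located minimum at ωB97M-V/def2-TZVP//B3LYP-D3(BJ)/def2-SVP in the gas phase. The harmonic treatment brings a barrier of 11.2 kcal/mol in free energy (harmonic, 1 atm) above the reactant at its lowest located minimum at ωB97M-V/def2-TZVP//B3LYP-D3(BJ)/def2-SVP in the gas phase. The treatment of the low modes brings a barrier of 11.8 kcal/mol in free energy (low modes after Grimme, 1 atm) above the reactant at its lowest located minimum at ωB97M-V/def2-TZVP//B3LYP-D3(BJ)/def2-SVP in the gas phase. The other standard state shows a barrier of 11.2 kcal/mol in free energy (harmonic, 1 M) above the reactant at its lowest located minimum at ωB97M-V/def2-TZVP//B3LYP-D3(BJ)/def2-SVP in the gas phase. With both changes, the step has a barrier of 11.8 kcal/mol in free energy (low modes after Grimme, 1 M) above the reactant at its lowest located minimum at ωB97M-V/def2-TZVP//B3LYP-D3(BJ)/def2-SVP in the gas phase.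

Where does the count start? All of these figures start from the reactant at its lowest located minimum. The path has a minimum of its own at the reactant end. Here the step shows a barrier of 13.0 kcal/mol in electronic energy above the minimum at the reactant end of the path at ωB97M-V/def2-TZVP//B3LYP-D3(BJ)/def2-SVP in the gas phase.

Where does the step lead? The path has a reaction energy of -31.6 kcal/mol in electronic energy between the minima at the two ends of the path at B3LYP-D3(BJ)/def2-SVP in the gas phase. The step shows a reaction energy of -33.9 kcal/mol in electronic energy between the minima at the two ends of the path at ωB97M-V/def2-TZVP//B3LYP-D3(BJ)/def2-SVP in the gas phase. The separate molecules give a reaction energy of -34.8 kcal/mol in electronic energy between the separate, relaxed molecules of the two sides at ωB97M-V/def2-TZVP//B3LYP-D3(BJ)/def2-SVP in the gas phase. The blind forecast of -55.0 kcal/mol for the reaction energy in electronic energy between the separate, relaxed molecules of the two sides at ωB97M-V/def2-TZVP//B3LYP-D3(BJ)/def2-SVP in the gas phase came out 20.2 kcal/mol too low.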